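Begin at the reactant end of the path, before any bond has started to change, and put the whole step in front of you: `CC(=O)N(C)[CH2:4][C:9](=O)[CH:3]=[N+:7]=[N-:5]>>CC(=O)N(C)[CH2:4][CH:3]=[C:9]=O.[N:7]#[N:5]`. As drawn, from left to right, this step is a Wolff rearrangement.

Take the left side atom by atom. What is this molecule? It is a diazo ketone, an open chain with no ring in it. Read it from the left: an acetyl group sits on a nitrogen, that nitrogen also carries a methyl group, and the same nitrogen is bonded to C4. So this is an amide nitrogen, and C4 is a methylene carbon attached directly to it. C4 is bonded to C9, the ketone carbon, which bears the carbonyl oxygen. C9 is bonded to C3, and C3 carries one hydrogen and the diazo group. In that group N7 is the middle atom, with a formal positive charge, and N5 is the end atom, with a formal negative charge.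

What stands on the right side? You find two molecules. One is a ketene: C3 is double-bonded to C9, C9 is double-bonded to its oxygen, and C4 is attached to C3, with the amide nitrogen still on it. The other is molecular nitrogen, made of N7 and N5 alone.

Which bonds have to change to get you from one side to the other? Compare the connections. C4 is attached to C9 on the left and to C3 on the right, so C4-C9 breaks and the new bond C4-C3 forms. C3-N7 breaks as well, and the two nitrogen atoms leave as a molecule of their own. That makes two bonds that break and one that forms. Two further bonds change in order: C9-C3 rises to a double bond, and N7-N5 rises to a triple bond.

And what sits at the reacting atoms? C4, the carbon that moves, carries two hydrogens and the amide nitrogen, and it takes all three along. The acetyl group stands one atom beyond C4, across that nitrogen. C3, the carbon that receives C4, keeps its one hydrogen. C9 keeps its oxygen and ends up bonded to that oxygen and to C3 alone. All five changes belong to the same step.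

Counted from the minimum at the reactant end of the path, the energies are electronic, at B3LYP-D3(BJ)/def2-SVP in the gas phase; how far a bond has come is measured by the share made of its change in Wiberg bond order from end to end of the path. 42.5 kcal/mol up to the saddle point, -23.9 kcal/mol from end to end of the path. The saddle point has C4-C3 at 2.27 Å (bond order 0.16), C4-C9 at 1.66 Å (bond order 0.71) and C3-N7 at 2.07 Å (bond order 0.28). The 90 steps of its class, computed alike, have a median of 40% for how far the three forming and breaking bonds have come at the saddle point, and eight of ten lie between 39% and 41%; here it is 40% on the mean: this step lies at that median. Cut in two at their median reaction energy, -23.2 kcal/mol, these steps stand so: the more downhill half has its saddle points at a median of 40%, the other half at 40%: within a point of each other: in this class the two halves do not part; this step is of the more downhill half. Its class beside two others computed alike, in the order of their median reaction energies; each gives that median and the median of how far the bonds have come at the saddle points: 205 steps of the kind a 1,3-dipolar cycloaddition of a nitrile sulfide to an alkyne: -75.4 kcal/mol, 18%; this step's own class, 90 steps: -23.2 kcal/mol, 40%; 54 steps of the kind an ester pyrolysis (syn elimination of an acid from a carboxylic or carbonic ester): +9.6 kcal/mol, 53%. A next step of this step's class has one point to allow for around the class's median: eight of ten or more of its steps keep within that. For steps of this kind the more reliable ωB97M-V/def2-TZVP puts the reaction energy about 10 kcal/mol lower than B3LYP-D3(BJ)/def2-SVP does, which would make it about -34 kcal/mol for this step. ωB97M-V/def2-TZVP also gives this step a barrier of 36.2 kcal/mol. At ωB97M-V/def2-TZVP the median reaction energy for this step's class would be about -33 kcal/mol in place of -23.2 kcal/mol. At ωB97M-V/def2-TZVP the median reaction energy for the 1,3-dipolar cycloaddition of a nitrile sulfide to an alkyne would be about -83 kcal/mol in place of -75.4 kcal/mol.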